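Let us put on the board what the forecaster had in front of it: `C1CC(CCN1Cc1ccccc1)C[N:8](CCC[CH2:2][Br:9])[C@]1(C)[C@@H](O)CCc2c1ccc(O)n2>>C1[C@H](O)[C@](C)(c2ccc(O)nc2C1)[N+:8]1(CC2CCN(CC2)Cc2ccccc2)[CH2:2]CCC1.[Br-:9]`. The drawing shows a cyclisation in which an amine drives out bromide from its own chain.

On seeing the structures, the forecaster pictured the lone pair of N8 attacking C2 from behind the carbon-bromine bond. It reasoned that a neutral molecule becoming a separated cation and anion in the gas phase would find no outside help for its growing charges. The forecaster argued that this should raise the barrier and push the transition state late, with the carbon-bromine bond stretched. It judged the closure of a five-membered ring favourable, since the chain could reach a nearly collinear approach. The forecaster thought the primary carbon C2 would be easy to reach. It assumed that N8 would pay a price for becoming a quaternary centre, since it carries a fully substituted ring carbon and a branched piperidinylmethyl arm. That price might lengthen the forming bond slightly. The departing bromide might find some relief from the nearby hydroxyl group, and the forecaster thought this would ease the barrier without removing the cost of charge separation. The forecaster then guessed a barrier height and a length for each changing bond at the transition state.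

Now we turn to the calculation. The origin of both energies and geometries is a neural network potential named OrbMol v2. Barriers start from the starting minimum, in gas-phase free energy (298 K and 1 atm, Grimme's treatment of low modes).

How high is the climb? The calculation arrives at a barrier of 31.5 kcal/mol. The blind forecast of 24.5 kcal/mol for the barrier turned out 7.0 kcal/mol too low. For the ring closure as drawn, we note a reaction energy of 3.3 kcal/mol, between the minima at either end, the products lying together as an ion pair. A single initial conformer lies behind the barrier.

Let us go to the geometry, and take the forming bond next. How far apart are N8 and C2? We set N8-C2 measuring 1.54 Å at the path's product end beside an N8-C2 length of 2.10 Å at the saddle point. The forecast of 2.10 Å for N8-C2 was right to the printed digit.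

Before we look at the breaking bond, we want a second measure of both changing bonds. Wiberg bond orders are those of GFN2-xTB. On the board go N8-C2 with a bond order of 0.29 at the saddle point and C2-Br9 with a bond order of 0.57. These bond orders put the transition state earlier than the late one the forecaster expected.

That leaves the distance between C2 and the bromine atom. What of C2-Br9? We read C2-Br9 measuring 1.96 Å at the reactant end and C2-Br9 measuring 2.48 Å in the transition state. The forecast of 2.60 Å for C2-Br9 was 0.12 Å too long. The potential approximates ωB97M-V/def2-TZVPD. The reaction energy is uphill only because nothing solvates the ions in the gas phase: in a polar solvent such a ring closure runs downhill, to the ammonium salt.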